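`CC[N:6]=[N+:5]=[N-:3].COC[C:7]#[CH:1]`

The bonds to account for are N6-C7 and N3-C1, the two that form in `CC[N:6]=[N+:5]=[N-:3].COC[C:7]#[CH:1]>>CC[n:6]1[n:5][n:3][cH:1][c:7]1COC`. What has to be broken? Read off the drawing, no atom leaves: N6, N5 and N3 stay linked in a chain, and C7 stays joined to C1. The drawn orders of N6-N5, N5-N3 and C7-C1 differ between the two sides, yet each of these bonds stands in the product. The ethyl group stays on N6, the methoxymethyl group stays on C7, and C1 keeps its hydrogen. The new bonds close a ring of five atoms in the product, so the two substituents stand on neighbouring ring atoms.

The step drawn here, read from left to right, is a 1,3-dipolar cycloaddition of an azide to an alkyne.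

Where do the structures behind any energy come from? The saddle point, at which the reacting atoms form a ring of five atoms, and the minima on both sides were optimised at B3LYP-D3(BJ)/def2-SVP, and every other level named below is a single point on those geometries. Two things are open. How high is the barrier, and how far does that number differ from one level to the next?

For the energies, what follows is electronic energy at B3LYP-D3(BJ)/def2-SVP in the gas phase, with each barrier counted from the separated molecules, wherever nothing else is named. The calculation finds a barrier that comes to 10.2 kcal/mol in electronic energy above the separated molecules at B3LYP-D3(BJ)/def2-SVP in the gas phase. Between the two ends of the step stands a -78.6 kcal/mol reaction energy in electronic energy between the separate, relaxed molecules of the two sides at B3LYP-D3(BJ)/def2-SVP in the gas phase.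

One number at one level settles nothing for a sceptic, who has to see the others. What does B3LYP/6-31G(d) make of these geometries? The step meets a barrier that comes to 16.5 kcal/mol in electronic energy above the separated molecules at B3LYP/6-31G(d)//B3LYP-D3(BJ)/def2-SVP in the gas phase. Its two ends show a -72.8 kcal/mol reaction energy in electronic energy between the separate, relaxed molecules of the two sides at B3LYP/6-31G(d)//B3LYP-D3(BJ)/def2-SVP in the gas phase. From B3LYP-D3(BJ)/def2-SVP to B3LYP/6-31G(d)//B3LYP-D3(BJ)/def2-SVP the barrier, counted from the separated molecules, rises by 6.3 kcal/mol; both barriers are in electronic energy in the gas phase.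

The next name to check is B3LYP-D3(BJ)/6-31G(d). What stands there? The computed step has a barrier that comes to 9.7 kcal/mol in electronic energy above the separated molecules at B3LYP-D3(BJ)/6-31G(d)//B3LYP-D3(BJ)/def2-SVP in the gas phase. Its ends show a -79.6 kcal/mol reaction energy in electronic energy between the separate, relaxed molecules of the two sides at B3LYP-D3(BJ)/6-31G(d)//B3LYP-D3(BJ)/def2-SVP in the gas phase. From B3LYP-D3(BJ)/def2-SVP to B3LYP-D3(BJ)/6-31G(d)//B3LYP-D3(BJ)/def2-SVP the barrier, counted from the separated molecules, moves by 0.5 kcal/mol: the two values count as about the same; both barriers are in electronic energy in the gas phase.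

Another functional has to be asked as well, and PBE0-D3(BJ)/def2-SVP is the next in line. How high is the saddle point there? The step carries a barrier that comes to 10.0 kcal/mol in electronic energy above the separated molecules at PBE0-D3(BJ)/def2-SVP//B3LYP-D3(BJ)/def2-SVP in the gas phase. Its ends show a -87.8 kcal/mol reaction energy in electronic energy between the separate, relaxed molecules of the two sides at PBE0-D3(BJ)/def2-SVP//B3LYP-D3(BJ)/def2-SVP in the gas phase. From B3LYP-D3(BJ)/def2-SVP to PBE0-D3(BJ)/def2-SVP//B3LYP-D3(BJ)/def2-SVP the barrier, counted from the separated molecules, moves by 0.2 kcal/mol: the two values count as about the same; both barriers are in electronic energy in the gas phase.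

What of M06-2X/def2-TZVP? Here the step has a barrier that comes to 19.4 kcal/mol in electronic energy above the separated molecules at M06-2X/def2-TZVP//B3LYP-D3(BJ)/def2-SVP in the gas phase. Its ends show a -74.3 kcal/mol reaction energy in electronic energy between the separate, relaxed molecules of the two sides at M06-2X/def2-TZVP//B3LYP-D3(BJ)/def2-SVP in the gas phase. From B3LYP-D3(BJ)/def2-SVP to M06-2X/def2-TZVP//B3LYP-D3(BJ)/def2-SVP the barrier, counted from the separated molecules, rises by 9.2 kcal/mol; both barriers are in electronic energy in the gas phase.

One name remains to be examined, ωB97X-D/6-311+G(d,p). What does it give for the same saddle point? The calculation arrives at a barrier that comes to 16.6 kcal/mol in electronic energy above the separated molecules at ωB97X-D/6-311+G(d,p)//B3LYP-D3(BJ)/def2-SVP in the gas phase. Its ends show a -79.2 kcal/mol reaction energy in electronic energy between the separate, relaxed molecules of the two sides at ωB97X-D/6-311+G(d,p)//B3LYP-D3(BJ)/def2-SVP in the gas phase. From B3LYP-D3(BJ)/def2-SVP to ωB97X-D/6-311+G(d,p)//B3LYP-D3(BJ)/def2-SVP the barrier, counted from the separated molecules, rises by 6.4 kcal/mol; both barriers are in electronic energy in the gas phase.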